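`C[C@H:4]1[CH2:2][N:7](C)[C:1]1=O`

Reading the drawing: a methyl group sits on N7, a second methyl group and one hydrogen sit on the stereocentre C4, C2 is a plain methylene, and C1 carries the carbonyl oxygen. The step as drawn: `C[C@H:4]1[CH2:2][N:7](C)[C:1]1=O>>C[CH:4]=[CH2:2].C[N:7]=[C:1]=O`.

The step drawn here, read from left to right, is a [2+2] cycloreversion of a beta-lactam to an alkene and an isocyanate.

The reactant `C[C@H:4]1[CH2:2][N:7](C)[C:1]1=O` is a four-membered ring of C1, N7, C2 and C4, with C1 joined to both N7 and C4. Two ring bonds break, C4-C1 and C2-N7, on opposite sides of the ring, and two molecules leave. In `[CH2:2]=[CH:4]C`, C4-C2 rises to a double bond, with C2 a methylene end and C4 bearing the methyl group and one hydrogen. In `C[N:7]=[C:1]=O`, N7-C1 rises to a double bond, and C1 now bears two double bonds, one to N7 and one to oxygen. C4 is a stereocentre no longer.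

Electronic energies in the gas phase, barriers from the reactant at its lowest located minimum; both levels on geometries from B3LYP-D3(BJ)/def2-SVP.

The barrier of this step: 58.5 kcal/mol at B3LYP/def2-SVP; 58.1 kcal/mol at B3LYP-D3(BJ)/def2-SVP; the move, -0.4 kcal/mol. That move has a median of 0.0 kcal/mol in its class (43 steps computed alike) and runs from -0.4 kcal/mol to +0.3 kcal/mol in eight of ten: this step lies at the lower edge of that span. The class's median move is small, 0.0 kcal/mol, so it is the allowance that counts; for a next step of this class computed alike, add the class's median to its barrier at B3LYP/def2-SVP and allow 0.4 kcal/mol either way for the barrier at B3LYP-D3(BJ)/def2-SVP: eight of ten or more of the counted steps lay inside. 0.4 kcal/mol is this step's miss with nothing added, 0.4 kcal/mol its miss with the median added (58.5 kcal/mol gives 58.5 kcal/mol, against 58.1 kcal/mol at B3LYP-D3(BJ)/def2-SVP); the second is within the allowance. This step is itself among the 43 steps counted.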